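In `C[Se@@:2](=[O:5])[C:10](C)(CCCC#N)[CH3:6]` the selenium atom Se2 carries a methyl group and the oxygen O5, and its third bond runs to C10. C10 has no hydrogen of its own. Its other three neighbours are two methyl groups and a chain of three methylene groups that ends in a cyano group. The hydrogens on the carbons next to C10 are of two kinds: those of the methyl groups and those of the chain methylene group joined to C10.

The methyl hydrogen path is drawn as `C[Se@@:2](=[O:5])[C:10](C)(CCCC#N)[CH3:6]>>C[Se:2][OH:5].C[C:10](CCCC#N)=[CH2:6]`. Here H6 goes from the methyl carbon C6 to O5: H6-O5 forms, H6-C6 breaks and C10-Se2 breaks, Se2-O5 drops to a single bond, and C6-C10 rises to a double bond. The products are `C[Se]O` and the terminal alkene `C=C(C)CCCC#N`.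

The methylene hydrogen path is drawn as `C[Se@@:2](=[O:5])[C:10](C)(C)[CH2:7]CCC#N>>C[Se:2][OH:5].C[C:10](C)=[CH:7]CCC#N`. Here H7 goes from C7 to O5: H7-O5 forms, H7-C7 breaks and C10-Se2 breaks, Se2-O5 drops to a single bond, and C7-C10 rises to a double bond. The selenium product is again `C[Se:2][OH:5]`, and the alkene is now `C[C:10](C)=[CH:7]CCC#N`, with three carbon substituents on its double bond. The two paths share O5, Se2 and C10 and differ in the carbon that gives up its hydrogen.

The forecaster reasoned that product stability alone would favour the methylene hydrogen path with its trisubstituted alkene. It reasoned that the oxygen, the hydrogen, the two carbons and the selenium would have to lie nearly in one plane. The forecaster argued that this arrangement would force the groups on C10 and on the carbon losing hydrogen to eclipse. The forecaster thought that eclipsing at C6 would cost little with only hydrogens on that carbon. The forecaster expected that the chain on C7 would have to eclipse a methyl group on C10. The forecaster judged that this cost would outweigh the gain from extra alkyl substitution because the double bond would be only partly formed at the transition state. The forecaster expected that the methyl hydrogen path would have the lower barrier.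

The level is ωB97M-V/def2-TZVP//B3LYP-D3(BJ)/def2-SVP in the gas phase, the energies are given in electronic energy and a barrier is counted from the reactant at its lowest located minimum, unless something else is named. The blind forecast that the methyl hydrogen path would have the lower barrier does not hold: the barrier in electronic energy above the reactant at its lowest located minimum at ωB97M-V/def2-TZVP//B3LYP-D3(BJ)/def2-SVP in the gas phase on the methyl hydrogen path, 25.3 kcal/mol, and that on the methylene hydrogen path, 25.4 kcal/mol, are about the same.

What do the two saddle points look like? The optimised structure on the methyl hydrogen path has H6-O5 at 1.33 Å and H6-C6 at 1.29 Å and C10-Se2 at 2.55 Å at the transition state of the methyl hydrogen path. On the methylene hydrogen path, the optimised structure shows H7-O5 at 1.34 Å and H7-C7 at 1.28 Å and C10-Se2 at 2.57 Å at the transition state of the methylene hydrogen path. Next come the bond orders: the bond orders are of Wiberg's kind, in the IAO basis, at B3LYP-D3(BJ)/def2-SVP. For the transfer of H6, H6-O5 has made 42% of its change in bond order at the transition state of the methyl hydrogen path, and H6-C6 has made 44% of its change in bond order. Turning to H7, H7-O5 has made 42% of its change in bond order at the transition state of the methylene hydrogen path, and H7-C7 has made 44% of its change in bond order.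

With both saddle points in view, the energies return. The barrier in electronic energy above the reactant at its lowest located minimum at ωB97M-V/def2-TZVP//B3LYP-D3(BJ)/def2-SVP in the gas phase of the methylene hydrogen path and that of the methyl hydrogen path lie 0.1 kcal/mol apart, which counts as about the same. The methyl hydrogen path and the methylene hydrogen path lie too close to name a winner.

What, then, can be told about the two transition states, one bond at a time? H6-C6 and H6-O5 are about equally far along at the transition state of the methyl hydrogen path, and C10-Se2 and H6-C6 are about equally far along at the transition state of the methyl hydrogen path. At the transition state of the methylene hydrogen path, H7-C7 and H7-O5 are about equally far along. C10-Se2 is the bond that the two paths share, and the two paths are about the same in the C10-Se2 distance and the share of its change in bond order that C10-Se2 has made, all at the transition state. As for the position along the path, the transition state is central in both paths.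

The two alkenes remain to be compared. On the product side, the reaction energy in electronic energy between the separate, relaxed molecules of the two sides at ωB97M-V/def2-TZVP//B3LYP-D3(BJ)/def2-SVP in the gas phase on the methyl hydrogen path, 1.6 kcal/mol, and that on the methylene hydrogen path, 0.9 kcal/mol, are about the same. One further comparison concerns the barriers themselves: the barrier in electronic energy above the reactant at its lowest located minimum at B3LYP-D3(BJ)/def2-SVP in the gas phase on the methyl hydrogen path, 17.7 kcal/mol, and that on the methylene hydrogen path, 17.2 kcal/mol, are about the same.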